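In `O=[C:8]=[CH:3]C(F)(F)F`, C3 carries a trifluoromethyl group and a hydrogen and is doubly bonded to C8, the carbon that also holds the oxygen. In `C[C:1](F)=[C:9]=O`, C1 carries a methyl group and a fluorine and is doubly bonded to C9, likewise the carbon that holds the oxygen. The product side shows one molecule, `C[C@@:1]1(F)[C:8](=O)[C@H:3](C(F)(F)F)[C:9]1=O`. The step drawn here, read from left to right, is a [2+2] cycloaddition of two ketenes to a cyclobutane-1,3-dione.

The product has one four-membered ring, built of carbon atoms alone, and two ring carbons opposite each other bear one ketone oxygen each. Two bonds are new on the product side, and each links the two starting molecules: C3-C9 forms between the substituted carbon of one and the oxygen-bearing carbon of the other, and C8-C1 forms the other way round. The double bonds between carbon atoms are gone: C3-C8 drops to a single bond, and C1-C9 drops to a single bond. C1 now has four single bonds: to its methyl group, its fluorine, C8 and C9. C3 has four single bonds too: to its trifluoromethyl group, its hydrogen, C8 and C9. The drawing fixes a configuration at each of these two ring atoms.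

Each reaction energy is taken between the separate, relaxed molecules of the two sides; the energies are electronic, in the gas phase; the geometries come from B3LYP-D3(BJ)/def2-SVP and stay the same at both levels. At B3LYP-D3(BJ)/def2-SVP this step's reaction energy is -34.1 kcal/mol; at B3LYP-D3(BJ)/def2-TZVP it is -26.6 kcal/mol; that is a shift of +7.5 kcal/mol. Within the class, over 52 counted steps, shifts run from +6.0 kcal/mol to +8.0 kcal/mol in eight cases of ten, with a median of +6.9 kcal/mol; this step, one of those counted, lies inside that span. With a further step of this class in hand, the class's rule gives its reaction energy at B3LYP-D3(BJ)/def2-TZVP as the one at B3LYP-D3(BJ)/def2-SVP plus 6.9 kcal/mol, allowing 1.1 kcal/mol, that span's farthest reach from its median; what the margin covers is the shift's spread among the counted steps, not the error of either level. Worked on this step, -34.1 kcal/mol plus 6.9 kcal/mol makes -27.2 kcal/mol, against -26.6 kcal/mol at B3LYP-D3(BJ)/def2-TZVP; the difference, 0.6 kcal/mol, is inside the margin. This step's reaction energy is better taken from ωB97M-V/def2-TZVP, which on the same geometries gives -33.8 kcal/mol.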